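Question: for the loss of methane from `[CH3:1][C@H:7]1[O:5][CH2:2][C@H]1O`, describe how the bonds change along the path, where the transition state lies and how high the barrier is.

The reactant is a four-membered ring made of the oxygen O5, the two carbons C2 and C7 bonded to it, and one further carbon that carries a hydroxyl group. C7 bears the methyl group, whose carbon is C1. C2 is a methylene carbon, and H2 is one of its hydrogens. With labels the step is `O[C@@H]1[CH2:2][O:5][C@@H:7]1[CH3:1]>>OC1[CH:2]=[O+:5][CH-:7]1.[CH4:1]`. Three bonds change as drawn: C1-C7 breaks, C2-H2 breaks, and C1-H2 forms. The methyl group thus leaves as methane, `[CH4:1]`. The ring fragment `OC1[CH:2]=[O+:5][CH-:7]1` is drawn with a double bond between C2 and a positively charged O5 and with a negative charge on C7. The reacting atoms C1, C7, O5, C2 and H2 make up a ring of five atoms in the transition state.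

What would one expect from these structures alone? The forecaster reasoned that nothing in the reactant would stabilise the charged ring fragment, since the hydroxyl group was thought to conjugate with neither charged centre. It reasoned further that separating charge inside a small neutral ring should be very costly without a surrounding medium. The forecaster judged the methyl carbon a poor acceptor for hydrogen and expected the hydrogen on C2 to be hard to remove, so the barrier should be very high. On the sequence, the forecaster argued that the methyl carbon could reach H2 only once its bond to C7 had lengthened, so C1-C7 should change before C2-H2. The motion was therefore expected to fall into two stages through a single saddle point, a stretching with migration of the methyl group and then the hop of the hydrogen. The forecaster thought that the product would lie high above the reactant, so the transition state should be late.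

Now the path itself. Two conventions apply throughout: energies are given in electronic energy at B3LYP-D3(BJ)/def2-SVP in the gas phase, unless something else is named, and a barrier is counted from the minimum at the reactant end of the path, and the bond orders are of Wiberg's kind, in the IAO basis.

The place to look on the way up is the gap between C1 and C7, set against the state of the hydrogen on C2: at 49% of the stretch of the path in which the bonds change the electronic energy at B3LYP-D3(BJ)/def2-SVP in the gas phase is 83.0 kcal/mol above the minimum at the reactant end of the path, with C1-H2 at 1.85 Å (bond order 0.10), C1-C7 at 2.49 Å (0.60), C2-H2 at 1.11 Å (0.84).

Where does the top of the path lie? The calculation places it so that the transition state comes at 65% of the stretch of the path in which the bonds change. At that point the thing to ask is how H2 is shared between its two carbons, and at the transition state, C2-H2 and C1-H2 are about equally far along. On the position: the blind forecast that the transition state would be late does not hold: judged by how far the bond changes have come, the transition state is central.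

Beyond the top, the hydrogen and its two carbon partners are again what to look at, along with the departing methyl carbon: at 76% of the stretch of the path in which the bonds change the electronic energy at B3LYP-D3(BJ)/def2-SVP in the gas phase is 89.3 kcal/mol above the minimum at the reactant end of the path, with C1-H2 at 1.14 Å (bond order 0.79), C1-C7 at 2.62 Å (0.11), C2-H2 at 1.67 Å (0.17).

Do the bonds change one after the other? On the sequence: the blind forecast that C1-C7 would change before C2-H2 along the path has the numbers leaning in its favour: they put C1-C7 ahead, though not by enough on every measure for a firm call. On the shape of the path: the forecast that the path would run in two stages does not hold: along the path the bonds change in one stage.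

How high is the climb? The calculation gives a barrier of 95.3 kcal/mol in electronic energy above the minimum at the reactant end of the path at B3LYP-D3(BJ)/def2-SVP in the gas phase. A second treatment on the same geometry gives a barrier of 100.6 kcal/mol in electronic energy above the minimum at the reactant end of the path at ωB97M-V/def2-TZVP//B3LYP-D3(BJ)/def2-SVP in the gas phase. On the height: the blind forecast of 92.0 kcal/mol for the barrier in electronic energy above the minimum at the reactant end of the path at B3LYP-D3(BJ)/def2-SVP in the gas phase came out 3.3 kcal/mol too low.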